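In `c1ccc(/[CH:4]=[CH:9]/[CH2:1][O:7][C:6]#[N:3])cc1>>c1ccc([C@H:4]([N:3]=[C:6]=[O:7])[CH:9]=[CH2:1])cc1`, which bonds have to be made and broken?

N3-C4 has to form and O7-C1 has to break. The step drawn here, read from left to right, is a [3,3]-sigmatropic rearrangement of an allylic cyanate or thiocyanate to an isocyanate or isothiocyanate.

Take the reactant as drawn, atom by atom. A phenyl ring carries C4, an alkene carbon with one hydrogen. C4 is joined by a double bond to C9, the second alkene carbon, which also has one hydrogen. That double bond is drawn trans, with the phenyl ring on C4 and C1 on C9 at opposite corners. C1 is a methylene carbon, bound to C9 and to O7. O7 links C1 to C6, the carbon of a cyano group, and C6 is tied to N3 by a triple bond. N3 is a terminal atom that bears nothing else. N3 and C4 are therefore the two ends of one chain, and C9, C1, O7 and C6 lie between them. The molecule carries no formal charge, and no atom enters or leaves in this step.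

Besides the bond that forms and the bond that breaks, four bonds change their order. C4-C9 drops to a single bond, and C1-C9 rises to a double bond. N3-C6 drops from a triple to a double bond, and C6-O7 rises to a double bond. At the saddle point the reacting atoms form a ring of six atoms, running N3, C4, C9, C1, O7, C6.

In the product, C4 is a stereocentre, drawn as one enantiomer, bearing the phenyl ring, one hydrogen, C9 and the new bond to N3. C9 and C1 make up a vinyl group with C1 as its methylene end, and N3, C6 and O7 make up the isocyanate group.

Both barriers are electronic energies in the gas phase, counted from the reactant at its lowest located minimum, on geometries from B3LYP-D3(BJ)/def2-SVP. The barrier of this step: 13.0 kcal/mol at B3LYP-D3(BJ)/def2-SVP; 10.4 kcal/mol at B3LYP-D3(BJ)/def2-TZVP; the move, -2.6 kcal/mol. Over 165 steps of the class, computed alike, that change has a median of -2.1 kcal/mol; its middle eight tenths run from -2.6 kcal/mol to -0.8 kcal/mol: this step lies at the lower edge of that span. In eight of ten or more of these steps the class's median, added to the barrier at B3LYP-D3(BJ)/def2-SVP, gave the barrier at B3LYP-D3(BJ)/def2-TZVP to within 1.3 kcal/mol: on a next step of the class computed alike allow for that much. For this step the sum is 10.9 kcal/mol and the barrier at B3LYP-D3(BJ)/def2-TZVP 10.4 kcal/mol: 0.5 kcal/mol apart, within the allowance.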